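The ring in which the bonds change belongs to the saddle point of `C[O:3][C@@H:5](N)/[N:2]=[CH:9]\C>>C[O:3][C@H:9](C)/[N:2]=[CH:5]\N`, and its four atoms are O3, C5, N2 and C9. The steps of one class all share one pattern of changing bonds between the same elements; in this step a carbon-oxygen bond forms, a carbon-oxygen bond breaks, a carbon-nitrogen single bond becomes a double bond and a carbon-nitrogen double bond becomes a single bond; the members are steps that start from one molecule, taken from a public data set and computed anew. The class takes in which changing bonds share an atom and leaves out all else in a structure; in size the members go up to 9 non-hydrogen atoms.

What is the reactant? It is an open-chain imine of seven non-hydrogen atoms, and its one double bond joins N2 to C9. No atom in it carries a formal charge.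

What sits at the reacting atoms? C5 is a saturated stereocentre bearing O3 of a methoxy group, an amino group, one hydrogen and N2. O3 has C5 and a methyl carbon as its neighbours. N2 has C5 and C9 as its neighbours and bears no hydrogen. C9 bears a methyl group and one hydrogen. A path of three bonds, through C5 and N2, connects O3 with C9.

Which bonds change? The C5-O3 bond breaks and the new C9-O3 bond forms. The C9-N2 bond drops to a single bond, and the C5-N2 bond rises to a double bond.

What is new in the product? C9 is now the saturated stereocentre and bears the methoxy group, while C5 is now a doubly bonded carbon holding the amino group and one hydrogen, which makes the product an amidine.

One level throughout, B3LYP-D3(BJ)/def2-SVP, geometries and harmonic frequencies included; 298.15 K, an ideal gas at 1 atm; in this class one molecule passes through the saddle point; each barrier is taken from the minimum at the reactant end of the path. Zero-point energy, thermal enthalpy and entropy all change on the way up; the first two changes, and minus the temperature times the third, make the electronic barrier a free energy of activation. This step's barrier is 51.4 kcal/mol in electronic energy and 49.9 kcal/mol in free energy: a correction of -1.5 kcal/mol. 66 steps counted for the class: a median correction of -1.5 kcal/mol, four in five between -2.9 kcal/mol and -0.5 kcal/mol; this step's correction lies inside that range. With only the electronic barrier of a further step in hand: take off 1.5 kcal/mol, keep 1.4 kcal/mol as margin; at least four of five counted steps lay inside. Applied here the rule yields 49.9 kcal/mol, the calculation 49.9 kcal/mol; that leaves 0.0 kcal/mol, which is inside the margin.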